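Notes to self on the ring closure of `CC(=O)/C(C)=C(\C)N` to `CC1=C(C)[C@@](C)(N)O1`. The forecaster could see the two structures, the bonds that change, the method and the medium. It could see no energy, no distance and no bond order from the calculation.

What the drawings say: `C[C:7](=[O:1])/[C:5](C)=[C:2](\C)N>>C[C:7]1=[C:5](C)[C@@:2](C)(N)[O:1]1`. The ketone oxygen O1 sits on C7, C7 is joined to C5, and C5 is joined to C2, the carbon that bears the amino group and a methyl group. C2-O1 forms, so a ring of four atoms closes. C7-O1 drops to a single bond. C5-C2 drops to a single bond. C7-C5 rises to a double bond. C2 ends with four different neighbours and becomes a stereocentre.

Now the forecast. The forecaster reasoned that the amino group pushes electron density toward the carbonyl group. It reasoned that this push-pull conjugation holds the open form down in energy. To the forecaster the closure should look like an oxygen with alkoxide character attacking a carbon with iminium character. The forecaster argued that the product gives up this conjugation, trades a carbonyl double bond for a single bond and has to live in a small ring. The product was therefore expected to lie above the reactant. The forecaster inferred that the transition state should look like the product. The oxygen and C2 were expected to be already close at the saddle point. The barrier was expected to be large.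

On to the calculation. About the course of the path, the path has a single stage. In geometry the calculation gives a C2-O1 distance of 2.09 Å at the transition state, to be set against a C2-O1 distance of 1.53 Å at the product end of the path. For what comes next, the bond orders are of Wiberg's kind, in the IAO basis and the charges are IAO charges, at B3LYP-D3(BJ)/def2-SVP. The calculation gives a C2-O1 bond order of 0.32 at the transition state, and C2-O1 has made 36% of its change in bond order. Around the ring it gives a C5-C2 bond order of 1.04, a C7-C5 bond order of 1.51 and a C7-O1 bond order of 1.32. The charges of the two closing atoms are worth noting as well. The calculation puts 0.19 e on C2 at the reactant end of the path and -0.48 e on O1. At the saddle point it puts 0.32 e on C2 at the transition state and -0.56 e on O1.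

For the energies, barriers are counted from the minimum at the reactant end of the path; unless something else is named they are given in electronic energy, in the gas phase, at ωB97M-V/def2-TZVP//B3LYP-D3(BJ)/def2-SVP. The calculation gives a barrier of 33.2 kcal/mol in electronic energy above the minimum at the reactant end of the path at ωB97M-V/def2-TZVP//B3LYP-D3(BJ)/def2-SVP in the gas phase. For the whole step it gives a reaction energy of 21.2 kcal/mol in electronic energy between the minima at the two ends of the path at ωB97M-V/def2-TZVP//B3LYP-D3(BJ)/def2-SVP in the gas phase.

Verdicts, item by item. On the distance: the blind forecast of 1.95 Å for C2-O1 at the transition state came out 0.14 Å too short, which counts as a hit. On the energy: the blind forecast of 38.0 kcal/mol for the barrier in electronic energy above the minimum at the reactant end of the path at ωB97M-V/def2-TZVP//B3LYP-D3(BJ)/def2-SVP in the gas phase came out 4.8 kcal/mol too high. On where the saddle point lies along the path: the blind forecast that the transition state would be late does not hold: the saddle point is early.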